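Let us put the step on the board: `O=[C:3]=[CH:8]/[CH:9]=[CH:4]\[CH:5]=[CH:2]/Oc1ccccc1>>O=[C:3]1[CH:8]=[CH:9][CH:4]=[CH:5][C@@H:2]1Oc1ccccc1`. We start at the two carbons that end up joined. C2 carries the phenoxy group through its oxygen, plus one hydrogen, and its neighbour along the chain is C5. C3 is the ketene carbon, double-bonded to the oxygen on one side and to C8 on the other. Between these two ends the chain runs through C8, C9, C4 and C5.

Now we compare the two drawings bond by bond. C3-C2 forms. C8-C9 rises to a double bond, C4-C5 rises to a double bond, C3-C8 drops to a single bond, C9-C4 drops to a single bond and C5-C2 drops to a single bond. The product as drawn holds a six-membered ring. The step drawn here, read from left to right, is a six-electron ring closure of a dienylketene to a cyclohexa-2,4-dienone.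

Here are the questions for the board. How high is the barrier of this step? When we say "the barrier", which kind of energy do we mean, and from which point do we count? And where does the step lead?

We settle the convention now: the level is ωB97M-V/def2-TZVP//B3LYP-D3(BJ)/def2-SVP in the gas phase and the energies are given in electronic energy, unless something else is named; a barrier is counted from the reactant at its lowest located minimum. The calculation gives this step a 24.3 kcal/mol barrier in electronic energy above the reactant at its lowest located minimum at ωB97M-V/def2-TZVP//B3LYP-D3(BJ)/def2-SVP in the gas phase.

From that bare electronic number we walk through the kinds of energy. Next on the board goes a 23.9 kcal/mol barrier in electronic energy with zero-point energy above the reactant at its lowest located minimum at ωB97M-V/def2-TZVP//B3LYP-D3(BJ)/def2-SVP in the gas phase. The enthalpy of activation is the difference in enthalpy between the saddle point and the reactant, with the zero-point and thermal terms included. For this step we write down a 23.0 kcal/mol barrier in enthalpy above the reactant at its lowest located minimum at ωB97M-V/def2-TZVP//B3LYP-D3(BJ)/def2-SVP in the gas phase. Going from electronic energy to enthalpy at B3LYP-D3(BJ)/def2-SVP in the gas phase lowers the barrier, counted from the reactant at its lowest located minimum, by 1.3 kcal/mol.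

Free energy comes next, with a 26.2 kcal/mol barrier in free energy (harmonic, 1 atm) above the reactant at its lowest located minimum at ωB97M-V/def2-TZVP//B3LYP-D3(BJ)/def2-SVP in the gas phase. Going from electronic energy to free energy (harmonic, 1 atm) at B3LYP-D3(BJ)/def2-SVP in the gas phase raises the barrier, counted from the reactant at its lowest located minimum, by 1.9 kcal/mol. With the low modes after Grimme, the computed entry is a 25.4 kcal/mol barrier in free energy (low modes after Grimme, 1 atm) above the reactant at its lowest located minimum at ωB97M-V/def2-TZVP//B3LYP-D3(BJ)/def2-SVP in the gas phase. Then we change the standard state: the harmonic treatment gives a 26.2 kcal/mol barrier in free energy (harmonic, 1 M) above the reactant at its lowest located minimum at ωB97M-V/def2-TZVP//B3LYP-D3(BJ)/def2-SVP in the gas phase. The low-mode treatment gives a 25.4 kcal/mol barrier in free energy (low modes after Grimme, 1 M) above the reactant at its lowest located minimum at ωB97M-V/def2-TZVP//B3LYP-D3(BJ)/def2-SVP in the gas phase.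

From where else can we count? The path has a minimum of its own at the reactant end. Counted from there, the step has a 21.9 kcal/mol barrier in electronic energy above the minimum at the reactant end of the path at ωB97M-V/def2-TZVP//B3LYP-D3(BJ)/def2-SVP in the gas phase.

And where does the step lead? We note a reaction energy in electronic energy between the minima at the two ends of the path at B3LYP-D3(BJ)/def2-SVP in the gas phase that comes to -19.0 kcal/mol. We close with a reaction energy in electronic energy between the minima at the two ends of the path at ωB97M-V/def2-TZVP//B3LYP-D3(BJ)/def2-SVP in the gas phase that comes to -20.9 kcal/mol.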